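How high is the climb to join this imine to the ring, and how evenly do the two new bonds grow on the way? The reaction as drawn is `O=C1CC[N+:7](=[CH2:6])[N-:1]1.C/[CH:2]=[N:9]/C>>C[C@H:2]1[N:1]2C(=O)CC[N:7]2[CH2:6][N:9]1C`. As drawn, from left to right, this step is a 1,3-dipolar cycloaddition of an azomethine imine to an imine. Partner A is `[CH2:6]=[N+:7]1CCC(=O)[N-:1]1`, which bears N1, C6 and N7, and partner B is `C/[CH:2]=[N:9]/C`, which bears C2 and N9.

Start with what the drawing shows. Partner A is a five-membered ring made up of a carbonyl carbon, two methylene groups and two adjacent nitrogens. N1 carries the negative formal charge and is bonded to the carbonyl carbon. N7 carries the positive formal charge and holds C6, a methylene end, by a double bond outside the ring. Partner B is an open chain: C2 carries a methyl group and a hydrogen, N9 carries a methyl group, and a double bond joins the two atoms.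

Two bonds form: C6-N9 and N1-C2. C6-N7 drops to a single bond, and N9-C2 drops to a single bond. The drawn product holds two five-membered rings that share a nitrogen-nitrogen bond.

How long are the new bonds at the saddle point, and how far has each one come? The optimised transition state, which has the endo shape, shows 1.94 Å for C6-N9 and 2.18 Å for N1-C2 at the transition state. For scale, the product has C6-N9 at 1.45 Å at the product end of the path and N1-C2 at 1.47 Å. By bond order is meant the Wiberg bond order in the IAO basis, by charge the IAO charge, at B3LYP-D3(BJ)/def2-SVP. On that count, C6-N9 has made 48% of its change in bond order at the transition state, and N1-C2 has made 35% of its change in bond order. On average the two forming bonds stand at 41% of their change in bond order. For the two drawn double bonds, the transition state has a bond order of 1.35 for C6-N7 and a bond order of 1.49 for N9-C2.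

Where on the path does this structure lie? The saddle point is central, and the path runs in one stage.

Which partner hands electrons to the other? In the computed orbitals, the gap from the HOMO of partner A to the LUMO of partner B at B3LYP-D3(BJ)/def2-SVP, 6.3 eV, is larger than the gap from the HOMO of partner B to the LUMO of partner A at B3LYP-D3(BJ)/def2-SVP, 5.0 eV. Counting the charge on each molecule, partner B has given up 0.05 e of charge at the transition state, and partner A has taken up 0.05 e of charge at the transition state.

Now for the energies. The level is ωB97M-V/def2-TZVP//B3LYP-D3(BJ)/def2-SVP in the gas phase and the energies are given in electronic energy with zero-point energy, unless something else is named; a barrier is counted from the complex of the two partners. What does it cost to bend each partner into its shape at the saddle point? Here the electronic distortion energy of partner A at B3LYP-D3(BJ)/def2-SVP in the gas phase, 18.8 kcal/mol, is larger than that of partner B, 9.8 kcal/mol. Set against that, the calculation has an electronic interaction energy of -20.1 kcal/mol between the two distorted partners at the transition state at B3LYP-D3(BJ)/def2-SVP in the gas phase.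

What is the height of the climb, then? The calculation gives a 21.6 kcal/mol barrier in electronic energy with zero-point energy above the complex of the two partners at ωB97M-V/def2-TZVP//B3LYP-D3(BJ)/def2-SVP in the gas phase. And where does the step end? The path closes on a reaction energy in electronic energy with zero-point energy between the minima at the two ends of the path at ωB97M-V/def2-TZVP//B3LYP-D3(BJ)/def2-SVP in the gas phase that comes to -20.9 kcal/mol.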